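Look at the two molecules as drawn, and see what sits next to the reacting atoms. In `O=C[CH:9]=[CH2:10]` the alkene carbon C9 carries the aldehyde group, while C10 is a plain methylene end. In `C[C:1](=[O:7])[O:5][OH:3]` the oxygen O3 bears the hydrogen H3 and is tied through O5 to the carbonyl carbon C1, which also holds the carbonyl oxygen O7 and a methyl group.

What has to happen to reach `O=C[C@@H:9]1[CH2:10][O:3]1` and `C[C:1](=[O:5])[OH:7]`? O3 is handed over to the alkene: C10-O3 forms and C9-O3 forms, which closes a ring of three atoms, and C10-C9 drops to a single bond. On the other side O3-O5 breaks and O3-H3 breaks, while H3-O7 forms, C1-O5 rises to a double bond and C1-O7 drops to a single bond, so the hydrogen ends up on what was the carbonyl oxygen. The saddle point located for this step has the aldehyde's carbonyl group s-trans to the reacting C10-C9 double bond.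

Now you can ask the questions. How high is the barrier? And does that phrase name one number, once the geometries are kept and only the way of evaluating the energy is changed?

You need a convention before any number: what follows is electronic energy at ωB97M-V/def2-TZVP on geometries from B3LYP-D3(BJ)/def2-SVP in the gas phase wherever nothing else is named, with each barrier counted from the separated molecules. Evaluated that way, the step has a barrier in electronic energy above the separated molecules at ωB97M-V/def2-TZVP//B3LYP-D3(BJ)/def2-SVP in the gas phase that comes to 29.4 kcal/mol.

What do the other levels make of the same structures? Side by side, with the saddle point and the minima on both sides kept as optimised at B3LYP-D3(BJ)/def2-SVP, the barrier in electronic energy above the separated molecules in the gas phase comes to 16.7 kcal/mol at B3LYP-D3(BJ)/def2-SVP, 15.0 kcal/mol at B3LYP-D3(BJ)/6-31G(d), 26.3 kcal/mol at ωB97X-D/6-311+G(d,p) and 29.4 kcal/mol at ωB97M-V/def2-TZVP. Read against the level of the geometry itself, going from B3LYP-D3(BJ)/def2-SVP to B3LYP-D3(BJ)/6-31G(d)//B3LYP-D3(BJ)/def2-SVP, in electronic energy in the gas phase, lowers the barrier, counted from the separated molecules, by 1.7 kcal/mol. In the other direction, going from B3LYP-D3(BJ)/def2-SVP to ωB97X-D/6-311+G(d,p)//B3LYP-D3(BJ)/def2-SVP, in electronic energy in the gas phase, raises the barrier, counted from the separated molecules, by 9.5 kcal/mol.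

What about the medium? Take acetonitrile to begin with: going from the gas phase to a conductor-like polarizable continuum model of acetonitrile at B3LYP-D3(BJ)/def2-SVP, in electronic energy, moves the barrier, counted from the separated molecules, by 0.3 kcal/mol, which counts as about the same. With the second model of that solvent, going from the gas phase to the SMD (solvation model based on density) continuum model of acetonitrile at B3LYP-D3(BJ)/def2-SVP, in electronic energy, moves the barrier, counted from the separated molecules, by 0.3 kcal/mol, which counts as about the same. Turn then to toluene, where going from the gas phase to a conductor-like polarizable continuum model of toluene at B3LYP-D3(BJ)/def2-SVP, in electronic energy, moves the barrier, counted from the separated molecules, by 0.1 kcal/mol, which counts as about the same. Finally, going from the gas phase to the SMD (solvation model based on density) continuum model of toluene at B3LYP-D3(BJ)/def2-SVP, in electronic energy, moves the barrier, counted from the separated molecules, by 0.0 kcal/mol, which counts as about the same.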